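Start at the reactant end of the path and trust only the drawing: `F[C:2]F.CN(C)C(=O)[C:9]1=[CH:3]CCC1>>CN(C)C(=O)[C@:9]12CCC[C@H:3]1[C:2]2(F)F`. As drawn, from left to right, this step is an addition of a singlet carbene to an alkene (cyclopropanation).

Check the left-hand partner atom by atom. C2 carries two fluorine atoms and nothing else, so it holds two bonds and no hydrogen. The right-hand partner is a five-membered carbon ring with one double bond and a dimethylamide group outside the ring. That double bond joins C9 and C3. The amide carbonyl group stands on C9, and C3 bears one hydrogen. The other three ring atoms are methylene carbons.

Now read the right side of the arrow with the same care. C2 has two new neighbours, C9 and C3, and keeps both fluorine atoms. So C2-C9 forms, C2-C3 forms, and C9-C3 drops to a single bond. The two new bonds share C2 and end on the two atoms of the old double bond. In the product a three-membered ring shares an edge with the five-membered ring. Every atom on the left reappears on the right, the dimethylamide group included. Heights and distances lie outside the drawing, and those need checking.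

The setting, unless another is named: electronic energy, B3LYP-D3(BJ)/def2-SVP, the gas phase, with a barrier measured from the complex of the two partners. Bond orders are Wiberg bond orders in the IAO basis.

How far is C2 from C9 and from C3 at a point on the climb? Once 24% of the stretch of the path in which the bonds change lies behind, the electronic energy at B3LYP-D3(BJ)/def2-SVP in the gas phase has come to 2.9 kcal/mol above the complex of the two partners; C2-C9 measures 2.69 Å (bond order 0.19), C2-C3 measures 2.23 Å (0.23).

The saddle point is the next thing to pin down. Where does the transition state lie? The transition state lies at 39% of the stretch of the path in which the bonds change. How high does it stand? The climb comes out as a 4.3 kcal/mol barrier in electronic energy above the complex of the two partners at B3LYP-D3(BJ)/def2-SVP in the gas phase; beside it stands a 10.0 kcal/mol barrier in electronic energy above the complex of the two partners at ωB97M-V/def2-TZVP//B3LYP-D3(BJ)/def2-SVP in the gas phase. Is that transition state early or late? Early or late is judged here by the bond orders: on average the two forming bonds have come 38% of their way at the transition state (early under 40%, late over 60%), which makes it early; the place on the way, in per cent of the stretch, is a second measure. The path has a single stage. The shape of the transition state is s-cis: the non-reacting carbonyl group on C9 has its oxygen on the same side of its bond to C9 as the double bond C9-C3.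

What do C2-C9 and C2-C3 measure beyond the saddle point? Once 49% of the stretch of the path in which the bonds change lies behind, the electronic energy at B3LYP-D3(BJ)/def2-SVP in the gas phase has come to 3.2 kcal/mol above the complex of the two partners; C2-C9 measures 2.43 Å (bond order 0.45), C2-C3 measures 1.81 Å (0.62).

At 49% of that stretch the path is not yet at its end: the energy there lies 56.2 kcal/mol above the minimum at the product end of the path. The calculation gives a reaction energy of -53.0 kcal/mol in electronic energy between the minima at the two ends of the path at B3LYP-D3(BJ)/def2-SVP in the gas phase.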